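`Brc1ccc(/[CH:3]=[CH:9]/[O:6][CH2:5][C:8]#[CH:4])cc1`

Notes for later use. The ring of atoms in which the bonds change has six members, C3, C9, O6, C5, C8 and C4, and the reaction as drawn is `Brc1ccc(/[CH:3]=[CH:9]/[O:6][CH2:5][C:8]#[CH:4])cc1>>Brc1ccc([C@H:3]([CH:4]=[C:8]=[CH2:5])[CH:9]=[O:6])cc1`. As drawn, from left to right, this step is a propargyl Claisen-type [3,3]-sigmatropic rearrangement to an allene. The left side is a propargyl vinyl ether. Its alkene, C3 to C9, is drawn trans, with O6 on C9. The propargyl arm starts at the methylene carbon C5 and ends in the terminal alkyne C8-C4. C3 carries a phenyl ring with a bromine para to the point of attachment. That bromophenyl group is the one substituent other than hydrogen at the six ring atoms. The right side is an aldehyde with C9 as its carbonyl carbon and O6 as its carbonyl oxygen. The allene runs C4, C8, C5 and ends in the methylene C5. C3 is a stereocentre on this side, drawn as one enantiomer. The new bond is C3-C4, which joins the alkene end to the alkyne end. O6-C5 breaks, and the arm leaves the oxygen at its methylene carbon. Of the bonds that stay, C9-O6 rises to a double bond, C3-C9 drops to a single bond and C5-C8 rises to a double bond. C8-C4 is drawn triple on the left and double on the right. Each reaction energy is the difference between the reactant and the product, each at its lowest located minimum: what the product side has, less what the reactant side has; the level is B3LYP-D3(BJ)/def2-SVP in the gas phase, for geometries and harmonic frequencies too; throughout this class one molecule becomes another. A correction of -1.1 kcal/mol leads from this step's reaction energy of -19.5 kcal/mol in electronic energy to -20.6 kcal/mol with zero-point energy. The correction is a change in zero-point energy, the energy that every vibration keeps even at absolute zero: no molecule is gained or lost here, so the correction reflects stiffer or softer vibrations, not more or fewer of them. Class aside, over 14,077 computed steps in which one molecule becomes another, none larger than 26 non-hydrogen atoms, the corrections centre on a median of 0.0 kcal/mol, with four in five between -0.9 kcal/mol and +1.8 kcal/mol; a step of an unknown class can go by its electronic reaction energy alone, give or take 1.8 kcal/mol. In this one class 197 steps are counted: median correction -0.9 kcal/mol, four fifths of them between -1.2 kcal/mol and -0.3 kcal/mol; the step told here stands inside that range. Knowing the class sharpens the estimate: take 0.9 kcal/mol off the electronic reaction energy of a further step to reach the one with zero-point energy, margin 0.6 kcal/mol, that range's farthest reach from its median; the margins told here describe the correction's spread, not the reaction energy's accuracy. Here the rule by the count of molecules leaves -19.5 kcal/mol as it stands, and the calculation gives -20.6 kcal/mol: a gap of 1.1 kcal/mol, inside that rule's margin of 1.8 kcal/mol. The class's rule yields -19.5 kcal/mol less 0.9 kcal/mol, that is -20.4 kcal/mol, and leaves 0.2 kcal/mol to the computed -20.6 kcal/mol: inside the class's margin of 0.6 kcal/mol; of the two the class's rule lands nearer.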